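`C[C@H:7]1[S:4][CH:2]=[C:9]1c1ccco1>>C/[CH:7]=[C:9](\c1ccco1)[CH:2]=[S:4]`

`C[C@@H:7]1[S:4][CH:2]=[C:9]1c1ccccc1>>C/[CH:7]=[C:9](\c1ccccc1)[CH:2]=[S:4]`

Taken from left to right as drawn, each of the two reactions is a four-electron ring opening of a 2H-thiete.

The 2-furyl member and the phenyl member share one core: on the left-hand side of each stands a four-membered ring of one sulfur and three carbons, with a methyl group on its saturated carbon. In both, that carbon is C7; it is bonded to S4, S4 to C2, C2 to C9 by the ring's double bond, and C9 back to C7. On the right-hand side of each, the four-membered ring is gone and an open chain stands in its place: C7 with its methyl group, then C9, C2 and S4 in a row, with S4 at the end. In both reactions S4-C7 breaks. S4-C2 rises to a double bond, C9-C7 rises to a double bond, and C2-C9 drops to a single bond. The one group changed from one member to the other is the ring on C9: a 2-furyl group in the 2-furyl member, a phenyl group in the phenyl member. C9 is an atom whose bonds change, and the group sits directly on it on each side. C9 stands next to C7, one end of the bond that breaks.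

Both reaction energies are defined alike: the difference between the reactant and the product, each at its lowest located minimum, with the left-hand side subtracted; the same structures, those optimised at B3LYP-D3(BJ)/def2-SVP, are used at both levels; only the level changes; the reaction energies stay electronic and in the gas phase; which member has the lower, that is the more negative, reaction energy is said only for differences above 1.0 kcal/mol.

At B3LYP-D3(BJ)/def2-SVP, -4.2 kcal/mol is computed as the reaction energy of the 2-furyl member, -4.0 kcal/mol as that of the phenyl member; the two differ by 0.2 kcal/mol: too close to call.

The reaction energies at ωB97M-V/def2-TZVP are 1.6 kcal/mol (the 2-furyl member) and 0.0 kcal/mol (the phenyl member); the difference comes to 1.6 kcal/mol, and the lower value belongs to the phenyl member.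

Run the phenyl member's reaction forwards and the 2-furyl member's backwards, on paper: the energy of that exchange is the phenyl member's reaction energy less the 2-furyl member's.

From B3LYP-D3(BJ)/def2-SVP to ωB97M-V/def2-TZVP, +5.8 kcal/mol is the shift of the 2-furyl member's reaction energy and +4.0 kcal/mol that of the phenyl member's; with its sign, the difference is +0.2 kcal/mol before and -1.6 kcal/mol after the change, 1.8 kcal/mol apart.

For 54 counted pairs from 45 reactions of the class, a reaction energy shifts by 6.2 kcal/mol in the median, a difference by 1.0 kcal/mol (sizes only); eight in ten differences change by 1.8 kcal/mol at most; a lower member is named at B3LYP-D3(BJ)/def2-SVP in 40 pairs; at ωB97M-V/def2-TZVP that member stays lower in 35, gives way in none, and the call is too close in 5; this pair is one of the pairs counted for the class.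

If a further pair from the class is to be judged, take the difference as it stands at B3LYP-D3(BJ)/def2-SVP and use that value at ωB97M-V/def2-TZVP: eight pairs out of ten stay within 1.8 kcal/mol; in 35 of the 40 ranked pairs the lower member stays the same; single reaction energies are shifted at least twice as much, 6.2 kcal/mol against 1.0 kcal/mol in the median; what is measured is the change of level, not the error of either level.

In this pair the difference changes by 1.8 kcal/mol, within the rule's 1.8 kcal/mol; at B3LYP-D3(BJ)/def2-SVP no lower member can be named, while at ωB97M-V/def2-TZVP the phenyl member lies lower.

How often such an estimate holds was counted on some computed cases of the class; for further cases it may hold less often.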